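Let us put the step on the board: `c1cnccc1N(n1ccc(c1)[CH:7]=[O:11])CCC.C1CC[N:8]([C:5]2=[CH:2]CCCC2)[C@@H]1[C:9](=O)[OH:4]>>[C@@H]1(/[N+:8](=[C:5]2\[C@H:2](CCCC2)[C@H:7]([OH:11])c2ccn(c2)N(c2ccncc2)CCC)CCC1)[C:9](=O)[O-:4]`. We take the aldehyde carbon C7 to begin with. It bears a hydrogen, the oxygen O11 and a carbon of a five-membered ring with one nitrogen. That ring nitrogen carries a second nitrogen, which bears a propyl group and a pyridine ring. On the other partner, C5 and C2 share a double bond inside a six-membered ring. C2 carries one hydrogen, and C5 carries N8. N8 belongs to a second five-membered ring, and the ring carbon next to N8 bears the carboxylic acid group, with C9 as its carbon and H4 on O4.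

What has to change? C7-C2 forms, O11-H4 forms and H4-O4 breaks: two bonds form and one breaks. C5-C2 becomes single, N8-C5 becomes a double bond and C7-O11 turns into a single bond. In the product, N8 bears a formal positive charge and O4 a formal negative one. The drawing shows an addition of a proline enamine to an aldehyde.

Three questions stand open. How far apart are C7 and C2 in the transition state? Where does H4 stand between O4 and O11? And how high is the barrier?

The optimised structure has 1.97 Å for C7-C2 and 1.32 Å for O11-H4 and 1.10 Å for H4-O4 at the saddle. A word on the scale: GFN2-xTB provided the bond orders, of Wiberg's kind. For the two forming bonds we read a C7-C2 bond order of 0.44 in the transition state and an O11-H4 bond order of 0.29. For the breaking bond we read an H4-O4 bond order of 0.54. Around the enamine nitrogen, the same structure shows a C5-C2 bond order of 1.32 and an N8-C5 bond order of 1.39. At the aldehyde oxygen and the acid group, we find a C7-O11 bond order of 1.36 and an O4-C9 bond order of 1.28.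

Now the energies. From here on, the measure is gas-phase free energy (298 K and 1 atm, Grimme's treatment of low modes), from the isolated molecules, except where stated. The source of energies and coordinates is a neural network potential, OrbMol v2. How high is the climb? The computation yields a barrier that comes to 21.9 kcal/mol. And where does the step finish? For the two sides as drawn, we have an 8.8 kcal/mol reaction energy between the separated, relaxed molecules of the two sides. The path was followed from one initial conformer. The potential was fitted to ωB97M-V/def2-TZVPD. To match DFT on like steps, the energy of the saddle point was lowered by three tenths of a kcal/mol.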